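`C[Si](C)(C)O[C:3]1=[CH:4][CH2:8][N:5]=[N:9][C@H:6]1C>>C[Si](C)(C)O/[C:3](=[CH:6]/C)[CH:4]=[CH2:8].[N:9]#[N:5]`

`C[C@@H:6]1[N:9]=[N:5][CH2:8][CH:4]=[C:3]1Br>>C/[CH:6]=[C:3](/Br)[CH:4]=[CH2:8].[N:9]#[N:5]`

Taken from left to right as drawn, each of the two reactions is a retro-Diels-Alder loss of dinitrogen from a 3,6-dihydropyridazine to a diene.

Both reactions start from the same kind of ring and end with the same small molecule. Each left-hand side is one six-membered ring holding two neighbouring nitrogens, with a methyl group on one ring carbon. The ring runs C3, C4, C8, N5, N9, C6 and closes back on C3, with double bonds drawn at C3-C4 and N5-N9. Each right-hand side is two separate molecules: dinitrogen, made of N5 and N9, and an open-chain diene running C8, C4, C3, C6, with the methyl group on C6. In both reactions C6-N9 and C8-N5 break. New on the right-hand side are a double bond at C3-C6, a double bond at C4-C8 and a triple bond at N5-N9, while C3-C4 drops to a single bond. The one change from member to member is the group on C3: the trimethylsiloxy member has a trimethylsiloxy group, bound through its oxygen, and the bromo member has a bromine atom. On the left-hand side this group sits on an atom whose own bonds change, next to C6, the carbon of the broken C6-N9 bond. On the right-hand side it sits on the same atom, at one end of the C3-C6 double bond.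

Two reaction energies within 1.0 kcal/mol of each other are too close to call; otherwise the more negative one is named as the lower; only the kind of energy changes; level and medium stay B3LYP-D3(BJ)/def2-SVP and the gas phase; the structures of reactants and products were optimised once, at B3LYP-D3(BJ)/def2-SVP, and their harmonic frequencies come from that level too; both reaction energies are defined alike: the difference between the separate, relaxed molecules of the two sides, with the left-hand side subtracted; the conditions behind a free energy are an ideal gas at 1 atm for each molecule, and 298.15 K; two product molecules have more free motion than the one reactant had, and only the free energy counts that gain of entropy.

In electronic energy the reaction energy of the trimethylsiloxy member is -30.2 kcal/mol and that of the bromo member -31.2 kcal/mol: a difference of 1.0 kcal/mol, too close to call.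

The reaction energies in free energy are -45.1 kcal/mol (the trimethylsiloxy member) and -46.4 kcal/mol (the bromo member); the two differ by 1.3 kcal/mol, with the bromo member the lower.

On paper, the bromo member's reaction forwards and the trimethylsiloxy member's backwards add up to an exchange, whose energy is the bromo member's reaction energy less the trimethylsiloxy member's.

The trimethylsiloxy member's reaction energy shifts by -14.9 kcal/mol between electronic energy and free energy; the bromo member's shifts by -15.2 kcal/mol; with its sign, the difference is -1.0 kcal/mol before and -1.3 kcal/mol after the change, 0.3 kcal/mol apart.

For this class the count runs over 315 pairs, which draw on 253 reactions: by size, reaction energies shift by 14.8 kcal/mol in the median and differences change by 0.4 kcal/mol; eight in ten differences change by no more than 0.8 kcal/mol; of 240 pairs with a lower member in electronic energy, that member is still the lower in free energy in 216, the other one in none, and the call is too close in 24; this pair is one of the pairs counted for the class.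

If a further pair from the class is to be judged, carry the difference in electronic energy over unchanged; eight times out of ten the difference in free energy lies within 0.8 kcal/mol of that; the lower member stays the lower in 216 of 240 pairs that can be ranked; a difference changes by 0.4 kcal/mol in the median, a reaction energy on its own shifts by 14.8 kcal/mol: at least twice as much; whether the harmonic treatment is right in itself, these counts do not say.

This pair's own difference changes by 0.3 kcal/mol between the two settings, within the rule's 0.8 kcal/mol; the call is too close in electronic energy; in free energy the lower reaction energy belongs to the bromo member.

How often such an estimate holds was counted on some computed cases of the class; for further cases it may hold less often.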